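In `COC(=O)[CH:8]=[N+:4]=[N-:7].NC(=O)[CH:6]=[CH2:9]>>COC(=O)[C@@H:8]1[N:4]=[N:7][CH2:9][C@H:6]1C(N)=O`, the bonds to be made are C8-C6 and N7-C9.

As drawn, from left to right, this step is a 1,3-dipolar cycloaddition of a diazo compound to an alkene.

The left side holds two molecules. The diazo compound is methyl diazoacetate: C8 carries one hydrogen and the methyl ester group and is double-bonded to N4, which is double-bonded to the end nitrogen N7; N4 bears the formal plus charge and N7 the formal minus charge. The alkene is acrylamide: C6 carries one hydrogen and the amide group, and C9 is the methylene end of its double bond. On the right stands one neutral molecule with no formal charges, built on a five-membered ring of C8, N4, N7, C9 and C6. No bond is drawn as breaking outright: C8-N4 drops to a single bond, and C6-C9 drops to a single bond. N4 and N7 are joined by a double bond in the ring. C8 bears the ester group and C6, its ring neighbour, bears the amide group; each of these two ring carbons is a stereocentre, drawn with a set configuration. C9 is a ring methylene bonded to N7.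

The geometries come from B3LYP-D3(BJ)/def2-SVP and stay the same at both levels; electronic energies in the gas phase are used throughout; by reaction energy is meant the difference between the separate, relaxed molecules of the two sides.

For this step the calculation gives a reaction energy of -23.3 kcal/mol at B3LYP/def2-SVP and of -30.2 kcal/mol at B3LYP-D3(BJ)/def2-SVP, a shift of -6.9 kcal/mol.

For this class (719 counted steps), the shift has a median of -7.8 kcal/mol, eight of ten from -9.7 kcal/mol to -6.3 kcal/mol; among those counted, this step lies inside that span.

For a further step in this class, its reaction energy at B3LYP/def2-SVP less 7.8 kcal/mol stands for the one at B3LYP-D3(BJ)/def2-SVP, with a margin of 1.9 kcal/mol (how far the span above reaches from its median); the margin is on the shift between the two levels alone, not on how accurate either level is.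

Worked on this step, -23.3 kcal/mol less 7.8 kcal/mol makes -31.1 kcal/mol, where B3LYP-D3(BJ)/def2-SVP gives -30.2 kcal/mol; 0.9 kcal/mol apart, inside the margin.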